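The forecaster saw the structures of the reaction as drawn, `CC(C)Cn1c(C[N:2](C)CCC[CH2:1][Br:3])c(-c2ccccc2)c2cc(Cl)ccc2c1=O>>CC(C)Cn1c(C[N+:2]2(C)CCC[CH2:1]2)c(-c2ccccc2)c2cc(Cl)ccc2c1=O.[Br-:3]`, and the two bonds that change. It saw no energy and no length from the calculation.

Read left to right, the step is a cyclisation in which an amine expels bromide from its own chain.

N2 bears three carbon groups: a methyl group, a methylene link to the ring system, and a four-carbon chain whose far end is C1, which carries Br3. N2-C1 forms and C1-Br3 breaks. The reactant is neutral, and the products carry opposite charges.

How high should the barrier be? The forecaster reasoned that a neutral molecule turning into a pair of opposite charges would get no outside help in the gas phase. It expected the mutual attraction of those charges to be their main support, and it thought this would raise the barrier. The forecaster argued that the chain would hold the nitrogen near C1, and it judged bromide a good leaving group. It expected those two features to lower the barrier. It reasoned that closing the ring would bend the approach away from a straight line and cost some energy. The forecaster guessed one figure for the barrier from these opposing effects.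

What should the two changing bonds look like at the saddle point? The forecaster expected C1-Br3 to be stretched well beyond its normal length. It expected N2-C1 to be fairly advanced, and it reasoned that the ring constraint and the developing charges would favour a compact contact at nitrogen.

Now the calculation. The energies and geometries rest on OrbMol v2, which is a neural network potential. Values are gas-phase electronic energy, measured from the reactant-side minimum.

What separates the two sides of the reaction? The computation yields a reaction energy of 3.2 kcal/mol between the two end minima, where the products remain together as an ion pair.

How high does the barrier lie? The transition state poses a barrier that comes to 26.4 kcal/mol. The blind forecast of 23.0 kcal/mol for the barrier came out 3.4 kcal/mol too low. One starting conformer lies behind the barrier.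

What do the two bonds look like outside the transition state? The reactant has C1-Br3 measuring 1.95 Å at the start of the path, and the product has N2-C1 at 1.51 Å in the path's last minimum.

And at the saddle point itself? Wiberg bond orders were computed with GFN2-xTB. The structure shows an N2-C1 bond order of 0.36 in the transition structure and a C1-Br3 bond order of 0.52. Its geometry has C1-Br3 at 2.55 Å at the transition state. The forecast of 2.55 Å for C1-Br3 proved right to the printed digit. For the other bond, the same structure has an N2-C1 length of 2.01 Å at the saddle point. The guess of 2.05 Å for N2-C1 lay 0.04 Å too long. The potential aims to copy ωB97M-V/def2-TZVPD. The reaction energy is uphill only because nothing solvates the ions in the gas phase: in a polar solvent such a ring closure runs downhill, to the ammonium salt.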